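Student: If a paper quotes a barrier for this ring closure, how far does that number depend on the level named beside it?

Tutor: Begin with the bonds. In `CC(C)=[C:9]=[N:5]/[CH:4]=[CH:8]\N` the carbon C9 is bonded to N5, N5 to C4, and C4 to C8, the carbon that bears the amino group. C8 and C9 are the two ends of this chain of four atoms, and they have no bond between them. In the product `CC(C)=[C:9]1[N:5]=[CH:4][CH:8]1N` the bond C8-C9 forms, and a ring of four atoms is closed. The rest is a reshuffling of bond orders along the chain. C4-C8 drops to a single bond. C4-N5 rises to a double bond. N5-C9 drops to a single bond. The double bond from C9 out to the carbon with the two methyl groups is drawn the same on both sides. At the saddle point the reacting atoms form a ring of four atoms.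

The saddle point and the minima on both sides of it were optimised at B3LYP-D3(BJ)/def2-SVP; each of the other levels is a single point on those structures. Two questions are then open. How high is the barrier at each level? And by how much does each of the other levels differ from the one that gave the geometries?

Before any energy, a word on conventions: unless something else is named, an energy here is an electronic energy at B3LYP-D3(BJ)/def2-SVP in the gas phase, and a barrier is counted from the minimum at the reactant end of the path.

Now the barriers: with the saddle point and the minima on both sides kept as optimised at B3LYP-D3(BJ)/def2-SVP, the barrier in electronic energy above the minimum at the reactant end of the path in the gas phase comes to 52.9 kcal/mol at B3LYP-D3(BJ)/def2-SVP, 52.5 kcal/mol at M06-2X/def2-TZVP and 50.0 kcal/mol at ωB97M-V/def2-TZVP.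

The reaction energies have their own account. The geometry's own level yields a reaction energy of 8.6 kcal/mol in electronic energy between the minima at the two ends of the path at B3LYP-D3(BJ)/def2-SVP in the gas phase. The second level in the series returns a reaction energy of 4.7 kcal/mol in electronic energy between the minima at the two ends of the path at M06-2X/def2-TZVP//B3LYP-D3(BJ)/def2-SVP in the gas phase. From the third comes a reaction energy of 1.5 kcal/mol in electronic energy between the minima at the two ends of the path at ωB97M-V/def2-TZVP//B3LYP-D3(BJ)/def2-SVP in the gas phase.

What remains is your question, the shifts in the barrier, level by level in the same order. For the second level, going from B3LYP-D3(BJ)/def2-SVP to M06-2X/def2-TZVP//B3LYP-D3(BJ)/def2-SVP, in electronic energy in the gas phase, moves the barrier, counted from the minimum at the reactant end of the path, by 0.3 kcal/mol, which counts as about the same. For the third, going from B3LYP-D3(BJ)/def2-SVP to ωB97M-V/def2-TZVP//B3LYP-D3(BJ)/def2-SVP, in electronic energy in the gas phase, lowers the barrier, counted from the minimum at the reactant end of the path, by 2.9 kcal/mol.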